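`O=[c:4]1[o:6][n:2][c:7](-[c:9]2ccc(-c3ccoc3)nc2)[o:1]1`

C7 of the five-membered ring carries a pyridine ring through C9, and that pyridine bears a furan ring on the ring carbon para to C9, in the reaction as drawn: `O=[c:4]1[o:6][n:2][c:7](-[c:9]2ccc(-c3ccoc3)nc2)[o:1]1>>O=[C:4]=[O:6].c1cc(-c2cc[c:9]([N:2]=[C:7]=[O:1])cn2)co1`. The step drawn here, read from left to right, is a loss of carbon dioxide from a dioxazolone to an isocyanate (the Lossen type). The left side holds one molecule, the dioxazolone. Its ring consists of C4, O6, N2, C7 and O1: two carbons, two oxygens and one nitrogen. C4 is a carbonyl carbon, with an exocyclic oxygen on a double bond and single bonds to O6 and O1. N2 stands between O6 and C7. C9 is a pyridine carbon that bears no hydrogen. Each of its two ring neighbours carries a hydrogen, and one of them is bonded to the pyridine nitrogen, an atom distinct from N2. The furan ring is linked through a carbon that is not bonded to the furan oxygen. The right side holds two molecules. One is carbon dioxide, built from C4, O6 and the exocyclic oxygen. The other is the pyridyl isocyanate, in which C9 bears N2, N2 is double-bonded to C7, and C7 is double-bonded to O1. One bond is new on the product side, C9-N2. Three bonds are gone: C9-C7, N2-O6 and C4-O1. C9 passes from C7 to N2. C7-O1, a single bond in the ring, rises to a double bond, and O6-C4 rises to a double bond in carbon dioxide. Both levels are run on one set of geometries, from B3LYP-D3(BJ)/def2-SVP; the comparison is of electronic energies in the gas phase; reaction energies are differences between the separate, relaxed molecules of the two sides. This step's reaction energy reads -41.0 kcal/mol at B3LYP-D3(BJ)/def2-SVP and -44.6 kcal/mol at B3LYP-D3(BJ)/def2-TZVP; the shift is -3.6 kcal/mol. Over 256 counted steps of this class, the median shift is -3.9 kcal/mol and eight of ten fall between -4.5 kcal/mol and -3.5 kcal/mol; this step is among those counted and lies inside that span. For a further step of this class, the class's rule gives that step's reaction energy at B3LYP-D3(BJ)/def2-TZVP as the one at B3LYP-D3(BJ)/def2-SVP less 3.9 kcal/mol, usually to within 0.6 kcal/mol, that span's farthest reach from its median; it is the shift's spread that the margin measures: how near either level comes to the true value is another matter. On this step: -41.0 kcal/mol less 3.9 kcal/mol gives -44.9 kcal/mol, against -44.6 kcal/mol at B3LYP-D3(BJ)/def2-TZVP; the two values lie 0.3 kcal/mol apart, inside the margin.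

How often such an estimate holds was counted on some computed cases of the class; for further cases it may hold less often.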